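Which bonds have to change in `CC(C)(C)O[C@H:1]1[CH:8]=[CH:7][C:6]1=O>>CC(C)(C)O/[CH:1]=[CH:8]\[CH:7]=[C:6]=O`? C6-C1 breaks, and no new bond forms between any two atoms. The drawing on the left shows a four-membered ring of C1, C8, C7 and C6. C6 carries the carbonyl oxygen, and C1 carries a hydrogen and the tert-butoxy group. On the right the same four carbons form an open chain, with C6 doubly bonded to both C7 and its oxygen, and the tert-butoxy group stays on C1. The drawn bonds of that chain are rewritten as well: C7-C8 drops to a single bond, while C6-C7 and C8-C1 each rise to a double bond.

The step drawn here, read from left to right, is an electrocyclic ring opening of a cyclobutenone to a vinylketene.

What has to be known next? How far has C6-C1 stretched at the transition state? Have the other three bonds moved along with it? Does charge gather at either end of the break? And what does the whole change cost?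

Start with the length. The optimised structures have C6-C1 at 1.57 Å at the reactant end of the path and C6-C1 at 2.11 Å at the transition state. A length leaves open how much bonding remains. For that question, bond orders are Wiberg bond orders in the IAO basis and charges are IAO charges, at B3LYP-D3(BJ)/def2-SVP. The calculation finds a bond order of 0.41 for C6-C1 at the transition state, and C6-C1 stands at 57% of its change in bond order.

What of the other bonds of the chain? Computed values for them are a bond order of 1.32 for C6-C7, a bond order of 1.30 for C8-C1 and a bond order of 1.45 for C7-C8. Where between reactant and product does this structure lie? The transition state is central, and the path has a single stage.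

Does the break load charge onto one of its two ends? The calculation places 0.37 e on C6 at the reactant end of the path and 0.41 e on C6 at the transition state. The other end of the breaking bond carries 0.04 e on C1 at the reactant end of the path and -0.03 e on C1 at the transition state.

That leaves the cost of the step and the place where it ends. For the energies, what follows is free energy (harmonic, 1 M) at ωB97M-V/def2-TZVP on geometries from B3LYP-D3(BJ)/def2-SVP in the gas phase wherever nothing else is named, with each barrier counted from the reactant at its lowest located minimum. The climb to the transition state comes out as a 34.7 kcal/mol barrier in free energy (harmonic, 1 M) above the reactant at its lowest located minimum at ωB97M-V/def2-TZVP//B3LYP-D3(BJ)/def2-SVP in the gas phase. The step ends with a reaction energy in free energy (harmonic, 1 M) between the reactant and the product, each at its lowest located minimum at ωB97M-V/def2-TZVP//B3LYP-D3(BJ)/def2-SVP in the gas phase that comes to -9.6 kcal/mol.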